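Read the substituents off the drawing: `N#Cc1cccc([N:8]=[N+:3]=[N-:1])c1.C[C:7]#[C:4]C(F)F>>C[c:7]1[n:1][n:3][n:8](-c2cccc(C#N)c2)[c:4]1C(F)F`. C7 carries a methyl group, C4 carries a difluoromethyl group, and N8 carries an aryl ring with a cyano group. N1 stands at the open end of the nitrogen chain with nothing on it.

As drawn, from left to right, this step is a 1,3-dipolar cycloaddition of an azide to an alkyne.

Partner A is `N#Cc1cccc([N:8]=[N+:3]=[N-:1])c1`, which bears N1, N3 and N8, and partner B is `C[C:7]#[C:4]C(F)F`, which bears C4 and C7. Two bonds have to form, N8-C4 and N1-C7. The drawn product holds a ring of five atoms, three of them nitrogen and two of them carbon.

Charges are IAO charges and bond orders are Wiberg bond orders in the IAO basis, at B3LYP-D3(BJ)/def2-SVP.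

What would the structures lead one to expect at the saddle point? The forecaster reasoned that the difluoromethyl group would make C4 the more electrophilic carbon and leave C7 the more nucleophilic one, which is probably mistaken, as such a group usually makes the far carbon the more electrophilic. It mistook N1 for the nucleophilic end of the azide and N8 for the electrophilic end, when in an azide the substituted nitrogen is the nucleophilic end and the terminal nitrogen the electrophilic one. The forecaster judged that the two pairings would be of comparable strength. It reasoned from its mistaken picture of the azide that the terminal N1 would be the better donor, and it thought that the methyl end of the alkyne would be the easier one to reach. It expected N1-C7 to be shorter than N8-C4 at the transition state and further along.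

The height of the pass was a separate matter. The forecaster argued that the alkyne would be only slightly activated and that the cyano-substituted aryl azide would be no strongly activated dipole. It expected a slow step, and it thought the complex of the two partners would add some loose stabilisation to overcome.

How long are the two forming bonds at the saddle point? The optimised structure has N8-C4 at 2.23 Å and N1-C7 at 2.11 Å at the transition state. The forecast of 2.30 Å for N8-C4 was 0.07 Å too long, which counts as a hit. The forecast of 2.15 Å for N1-C7 was 0.04 Å too long, which counts as a hit. For scale, the product has an N8-C4 distance of 1.37 Å at the product end of the path and an N1-C7 distance of 1.37 Å.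

How far has each bond come? N8-C4 stands at 21% of its change in bond order at the transition state, and N1-C7 stands at 24% of its change in bond order. The blind forecast that N1-C7 would be further along than N8-C4 at the transition state does not hold: N1-C7 and N8-C4 are about equally far along at the transition state.

What of the bonds inside the two partners? The calculation has an N3-N1 bond order of 2.11 at the transition state and a C4-C7 bond order of 2.44.

Where between the two ends does the saddle point lie? The two forming bonds have made 22% of their change in bond order on average, and the transition state is early. Along the path the bonds change in one stage.

Which partner gives electrons on the way there? Partner B has given up 0.04 e of charge at the transition state, and partner A has taken up 0.04 e of charge at the transition state. In the frontier orbitals, the gap from the HOMO of partner B to the LUMO of partner A at B3LYP-D3(BJ)/def2-SVP, 5.9 eV, is smaller than the gap from the HOMO of partner A to the LUMO of partner B at B3LYP-D3(BJ)/def2-SVP, 7.2 eV.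

How high is the climb to this point? Unless the sentence names something else, read every energy as electronic energy at ωB97M-V/def2-TZVP on geometries from B3LYP-D3(BJ)/def2-SVP in the gas phase and every barrier as measured from the complex of the two partners. The calculation gives a 23.2 kcal/mol barrier above the complex of the two partners, in electronic energy at ωB97M-V/def2-TZVP//B3LYP-D3(BJ)/def2-SVP in the gas phase. The blind forecast of 26.0 kcal/mol for the barrier in electronic energy above the complex of the two partners at ωB97M-V/def2-TZVP//B3LYP-D3(BJ)/def2-SVP in the gas phase was 2.8 kcal/mol too high.

Where does the step end? The path closes with a reaction energy of -65.7 kcal/mol between the minima at the two ends of the path, in electronic energy at ωB97M-V/def2-TZVP//B3LYP-D3(BJ)/def2-SVP in the gas phase.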